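`C/[C:1](=[CH:4]/[C:6](c1ccc(F)cc1)=[O:8])[O:2][SiH3:7]`

The silyl group sits on O2, and O2 is bound to C1, which also carries a methyl group. C1 is joined through C4 to C6, and C6 bears the fluorophenyl ring and the carbonyl oxygen O8. The step as drawn is `C/[C:1](=[CH:4]/[C:6](c1ccc(F)cc1)=[O:8])[O:2][SiH3:7]>>C[C:1](/[CH:4]=[C:6](/c1ccc(F)cc1)[O:8][SiH3:7])=[O:2]`. Which bonds must change? O8-Si7 forms and O2-Si7 breaks. Along the chain, C1-O2 rises to a double bond, C6-C4 rises to a double bond, O8-C6 drops to a single bond and C4-C1 drops to a single bond. The step drawn here, read from left to right, is a 1,5-shift of a silyl group between the two oxygens of a silyl enol ether of a 1,3-dicarbonyl compound.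

How hard should the shift be? From the structures the forecaster reasoned that O8 could reach the silicon across the chain. It reasoned that silicon would accept an extra ligand readily, so the shift should cost less than breaking a silicon-oxygen bond outright. It expected a further cost because the two oxygens were not equivalent and the chain would have to bend.

Which side should lie lower? The forecaster reasoned that a carbonyl would gain more from conjugation with the aryl ring than an enol ether would. It thought the fluorine would make the ring pair better with the carbonyl. It reasoned that both sides would keep a conjugated chain, so the gap should stay small. The step was expected to run slightly uphill, with the reactant favoured.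

How high is the barrier? What follows is electronic energy at ωB97M-V/def2-TZVP on geometries from B3LYP-D3(BJ)/def2-SVP in the gas phase wherever nothing else is named, with each barrier counted from the reactant at its lowest located minimum. The climb comes out as a barrier of 3.5 kcal/mol in electronic energy above the reactant at its lowest located minimum at ωB97M-V/def2-TZVP//B3LYP-D3(BJ)/def2-SVP in the gas phase. The blind forecast of 17.0 kcal/mol for the barrier in electronic energy above the reactant at its lowest located minimum at ωB97M-V/def2-TZVP//B3LYP-D3(BJ)/def2-SVP in the gas phase was 13.5 kcal/mol too high.

Where else can the count start? The minimum at the reactant end of the path is a starting point of its own. That zero gives a barrier of 3.6 kcal/mol in electronic energy above the minimum at the reactant end of the path at ωB97M-V/def2-TZVP//B3LYP-D3(BJ)/def2-SVP in the gas phase.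

What do other levels give on the same geometries? With the saddle point and the minima on both sides kept as optimised at B3LYP-D3(BJ)/def2-SVP, the barrier in electronic energy above the reactant at its lowest located minimum in the gas phase comes to 4.0 kcal/mol at B3LYP-D3(BJ)/def2-SVP, 3.1 kcal/mol at B3LYP-D3(BJ)/6-31G(d), 4.0 kcal/mol at B3LYP-D3(BJ)/def2-TZVP, 3.1 kcal/mol at M06-2X/6-31G(d) and 3.5 kcal/mol at ωB97M-V/def2-TZVP. Staying with the same functional, set against B3LYP-D3(BJ)/def2-SVP, B3LYP-D3(BJ)/6-31G(d)//B3LYP-D3(BJ)/def2-SVP moves the barrier, counted from the reactant at its lowest located minimum, by 0.9 kcal/mol, which counts as about the same, both in electronic energy in the gas phase. With a further basis set, set against B3LYP-D3(BJ)/def2-SVP, B3LYP-D3(BJ)/def2-TZVP//B3LYP-D3(BJ)/def2-SVP moves the barrier, counted from the reactant at its lowest located minimum, by 0.0 kcal/mol, which counts as about the same, both in electronic energy in the gas phase. Changing the functional as well, set against B3LYP-D3(BJ)/def2-SVP, M06-2X/6-31G(d)//B3LYP-D3(BJ)/def2-SVP moves the barrier, counted from the reactant at its lowest located minimum, by 0.9 kcal/mol, which counts as about the same, both in electronic energy in the gas phase.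

What does a continuum solvent do to the climb? Going from the gas phase to a conductor-like polarizable continuum model of toluene at B3LYP-D3(BJ)/def2-SVP, in electronic energy, moves the barrier, counted from the reactant at its lowest located minimum, by 0.8 kcal/mol, which counts as about the same. Next, going from the gas phase to the SMD (solvation model based on density) continuum model of toluene at B3LYP-D3(BJ)/def2-SVP, in electronic energy, moves the barrier, counted from the reactant at its lowest located minimum, by 0.7 kcal/mol, which counts as about the same. For the other solvent, going from the gas phase to a conductor-like polarizable continuum model of acetonitrile at B3LYP-D3(BJ)/def2-SVP, in electronic energy, lowers the barrier, counted from the reactant at its lowest located minimum, by 1.5 kcal/mol. And with its second model, going from the gas phase to the SMD (solvation model based on density) continuum model of acetonitrile at B3LYP-D3(BJ)/def2-SVP, in electronic energy, lowers the barrier, counted from the reactant at its lowest located minimum, by 1.7 kcal/mol.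

Where does the step lead? The path ends with a 0.6 kcal/mol reaction energy in electronic energy between the minima at the two ends of the path at ωB97M-V/def2-TZVP//B3LYP-D3(BJ)/def2-SVP in the gas phase. Its two ends also show a 0.6 kcal/mol reaction energy in electronic energy between the minima at the two ends of the path at B3LYP-D3(BJ)/def2-SVP in the gas phase. The calculation further reports a 0.5 kcal/mol reaction energy in electronic energy between the separate, relaxed molecules of the two sides at ωB97M-V/def2-TZVP//B3LYP-D3(BJ)/def2-SVP in the gas phase. The blind forecast of 1.5 kcal/mol for the reaction energy in electronic energy between the separate, relaxed molecules of the two sides at ωB97M-V/def2-TZVP//B3LYP-D3(BJ)/def2-SVP in the gas phase was 1.0 kcal/mol too high, which counts as a hit.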